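Begin at the reactant end of the path and trust only the drawing: `C[C:3](=[O:1])[C:8](c1cccnc1)=[C:4]=[O:9].FC(F)(F)[CH:10]=[O:6]>>C[C:3]1=[C:8](c2cccnc2)[C:4](=[O:9])[O:6][C@@H:10](C(F)(F)F)[O:1]1`. As drawn, from left to right, this step is a [4+2] cycloaddition of an alpha-oxoketene with a carbonyl compound to a 1,3-dioxin-4-one.

What does the drawing actually show? In `C[C:3](=[O:1])[C:8](c1cccnc1)=[C:4]=[O:9]` a methyl group sits on C3, and C3 is double-bonded to O1. C3 is joined to C8, which carries a pyridine ring. C8 is double-bonded to C4, and C4 in turn is double-bonded to O9. In `FC(F)(F)[CH:10]=[O:6]` the carbon C10 bears the trifluoromethyl group and one hydrogen, and it is double-bonded to O6.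

Which atoms end up joined? Compare the two sides of the drawing, atom by atom. O1-C10 forms, and C4-O6 forms: these are the two new bonds, and the drawing leaves no room for any other. The drawing asks for more than that, though. C3-C8 rises to a double bond. O1-C3 drops to a single bond, C8-C4 drops to a single bond, and C10-O6 drops to a single bond. The drawn product, `CC1=C(c2cccnc2)C(=O)O[C@@H](C(F)(F)F)O1`, holds a six-membered ring with two oxygens in it, and one carbon between those two oxygens carries the trifluoromethyl group.

All of that is bookkeeping, and bookkeeping gives no energies. A sceptic wants the terms plain. Barriers are counted from the complex of the two partners; unless something else is named they are given in electronic energy, in the gas phase, at B3LYP-D3(BJ)/def2-SVP. Charges are IAO charges and bond orders are Wiberg bond orders in the IAO basis.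

Now take the two atom pairs that have to bond. How far apart do O1 and C10 stand, and C4 and O6, as the path is followed from the reactant end? At 1% of the stretch of the path in which the bonds change the electronic energy at B3LYP-D3(BJ)/def2-SVP in the gas phase is 6.2 kcal/mol above the complex of the two partners, with O1-C10 at 2.31 Å (bond order 0.10), C4-O6 at 2.51 Å (0.04).

Where does the transition state lie? The transition state comes at 36% of the stretch of the path in which the bonds change. Judged by how far the bond changes have come, the transition state is early. The path runs in two stages through a single transition state, with no minimum between them.

How high is that saddle point, and does one level of theory suffice to say? The computed climb is an 8.5 kcal/mol barrier in electronic energy above the complex of the two partners at B3LYP-D3(BJ)/def2-SVP in the gas phase. Repeated at a second level, the same climb comes out as a 10.5 kcal/mol barrier in electronic energy above the complex of the two partners at ωB97M-V/def2-TZVP//B3LYP-D3(BJ)/def2-SVP in the gas phase.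

And what of O1-C10 and C4-O6 at the close of the stretch? At 100% of the stretch of the path in which the bonds change the electronic energy at B3LYP-D3(BJ)/def2-SVP in the gas phase is 19.5 kcal/mol below the complex of the two partners, with O1-C10 at 1.42 Å (bond order 0.91), C4-O6 at 1.42 Å (0.90).

At 100% of that stretch the path is not yet at its end: the energy there lies 8.1 kcal/mol above the minimum at the product end of the path. The calculation gives a reaction energy in electronic energy between the minima at the two ends of the path at B3LYP-D3(BJ)/def2-SVP in the gas phase that comes to -27.6 kcal/mol.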